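The forecaster pictured `C[C@@H:1]1[CH:8]=[C:9](c2ccccn2)[CH2:5][N:7]=[N:4]1>>C/[CH:1]=[CH:8]\[C:9](c1ccccn1)=[CH2:5].[N:7]#[N:4]` as a ring that expels dinitrogen while its four carbons collapse into a diene. The step drawn here, read from left to right, is a retro-Diels-Alder loss of dinitrogen from a 3,6-dihydropyridazine to a diene.

What can be read off the drawing? The ring has six members: C1, C8, C9, C5, N7 and N4. C8 and C9 share the carbon-carbon double bond of the ring, and N7 and N4 share its nitrogen-nitrogen double bond. C1 carries a methyl group and a hydrogen, C5 is a methylene, and a pyridyl ring stands on C9. C1-N4 and C5-N7 are the two bonds that break. C1-C8 and C9-C5 rise to double bonds, C8-C9 drops to a single bond, and N7-N4 ends as the triple bond of dinitrogen.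

How high should the climb be, and where should the transition state lie? The forecaster reasoned that dinitrogen is an extremely stable molecule and that the pyridyl ring extends the conjugation of the new diene. A step so strongly exothermic should have an early transition state that resembles the reactant. The forecaster argued that cyclic electron delocalization in the six-membered array would hold the barrier down. It expected a barrier beneath what a simple carbon-nitrogen cleavage would require.

How far should the two breaking bonds stretch? The forecaster expected distances only somewhat beyond a normal single bond, with the ring still largely intact. The forecaster reasoned that the methyl group on C1 would stabilize the developing double bond there and that C1-N4 would run a bit longer than C5-N7.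

What is the energy balance of the step? Barriers are counted from the reactant at its lowest located minimum; unless something else is named they are given in electronic energy, in the gas phase, at ωB97M-V/def2-TZVP//B3LYP-D3(BJ)/def2-SVP. Over the step the calculation gives a -31.6 kcal/mol reaction energy in electronic energy between the separate, relaxed molecules of the two sides at ωB97M-V/def2-TZVP//B3LYP-D3(BJ)/def2-SVP in the gas phase.

And the climb to the transition state? It comes out as a barrier of 18.8 kcal/mol in electronic energy above the reactant at its lowest located minimum at ωB97M-V/def2-TZVP//B3LYP-D3(BJ)/def2-SVP in the gas phase. The blind forecast of 23.0 kcal/mol for the barrier in electronic energy above the reactant at its lowest located minimum at ωB97M-V/def2-TZVP//B3LYP-D3(BJ)/def2-SVP in the gas phase came out 4.2 kcal/mol too high.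

How long are the breaking bonds at that point? On the side of the methyl group, the path opens with C1-N4 at 1.50 Å at the reactant end of the path and arrives at C1-N4 at 1.88 Å at the transition state. The forecast of 2.25 Å for C1-N4 came out 0.37 Å too long. On the methylene side, the optimised structures have C5-N7 at 1.49 Å at the reactant end of the path and then C5-N7 at 1.84 Å at the transition state. The forecast of 2.10 Å for C5-N7 came out 0.26 Å too long.

What has become of the bonding in the ring? Bond orders are Wiberg bond orders in the IAO basis and charges are IAO charges, at B3LYP-D3(BJ)/def2-SVP. The breaking pair shows a bond order of 0.53 for C1-N4 at the transition state and a bond order of 0.58 for C5-N7. The carbon chain shows a bond order of 1.28 for C1-C8, a bond order of 1.25 for C9-C5 and a bond order of 1.50 for C8-C9. Between the two nitrogens the computed structure has a bond order of 2.37 for N7-N4.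

What do the charges on the atoms of the breaking bonds do? At the methyl-bearing carbon the calculation has -0.04 e on C1 at the reactant end of the path and then -0.06 e on C1 at the transition state. At the methylene carbon it has -0.19 e on C5 at the reactant end of the path and then -0.22 e on C5 at the transition state. The nitrogens carry -0.10 e on N7 at the reactant end of the path and then -0.06 e on N7 at the transition state on one side, with -0.10 e on N4 at the reactant end of the path and then -0.07 e on N4 at the transition state on the other.

How far along the path has the step come? The path runs in one stage, and along the path C1-N4 and C5-N7 change together. C1-N4 has made 44% of its change in bond order at the transition state, and C5-N7 has made 40% of its change in bond order. C1-N4 and C5-N7 are about equally far along at the transition state, with a synchronicity of 0.96 at the transition state. The two breaking bonds have made 42% of their change in bond order on average at the transition state. As for where the transition state lies on the path, the blind forecast that the transition state would be early does not hold: the transition state is central.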